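A: Take the two reactants as drawn, `C[C:3](=[C:7](N)N)/[C:2](C)=[CH:4]\C` and `C[C:3](=[C:7](N)N)/[C:2](N)=[CH:4]\C`. Each is a diene of four reacting carbons, C4, C2, C3 and C7. C7 bears two amino groups, C3 bears a methyl group, and C4 bears a methyl group and a hydrogen.

B: And the one change?

A: It sits on C2, which bears a methyl group in one member and an amino group in the other. C2 is bonded to C4 and to C3. It takes no part in the new bond itself.

B: Which bonds change between reactant and product?

A: C7-C4 forms, and the four reacting atoms make up a ring of four. C7-C3 drops to a single bond. C3-C2 rises to a double bond. C2-C4 drops to a single bond. The products are `CC1=C(C)C(N)(N)C1C` and `CC1=C(N)C(C)C1(N)N`.

B: What would one say from the structures alone?

A: The forecaster reasoned that an amino group on C2 would push electron density onto C4. It mistook C7 for an electron-rich end in both members, though the two amino groups there enrich C3 rather than C7 itself, and reasoned from this that a bond between two such ends should be made harder by the amino group on C2. The forecaster argued that the amino group would also be conjugated with the diene in the reactant, and that this stabilisation would be lost at a twisted saddle point. A methyl group was expected to do either only weakly. The forecaster concluded that the methyl member would come out below the amino member.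

B: Then the energies. What do they refer to?

A: A word on convention: what follows is electronic energy at B3LYP-D3/TZVP in the gas phase wherever nothing else is named, with each barrier counted from the reactant as the data set optimised it on its own. The energies are the RGD1 data set's own, at B3LYP-D3/TZVP; the set assigned each saddle point to its reaction with a trained classifier and reports no path followed from any of them at a DFT level; bond orders and charges are ours, at B3LYP-D3(BJ)/def2-SVP on the data set's geometries.

B: What does the change on C2 do?

A: The calculation gives the difference directly: the barrier in electronic energy at B3LYP-D3/TZVP in the gas phase (above the reactant as the data set optimised it on its own) of the amino member lies 2.5 kcal/mol below that of the methyl member. On which member comes out below: the blind forecast that the methyl member would have the lower barrier does not hold: the barrier in electronic energy at B3LYP-D3/TZVP in the gas phase (above the reactant as the data set optimised it on its own) for the amino member, 41.3 kcal/mol, is lower than that for the methyl member, 43.8 kcal/mol. On the size of the gap: the blind forecast of 2.5 kcal/mol for the gap by which the methyl member would lie below the other, both barriers taken in electronic energy at B3LYP-D3/TZVP in the gas phase (above the reactant as the data set optimised it on its own), came out 5.0 kcal/mol too large.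

B: Now the saddle points, side by side. Where do they stand between the two sides?

A: By the calculation, the transition state is central in both members. For the product side the calculation finds that the reaction energy in electronic energy at B3LYP-D3/TZVP in the gas phase (between the molecules of the two sides, each as the data set optimised it on its own) for the amino member, 16.7 kcal/mol, is higher than that for the methyl member, 15.6 kcal/mol.

B: The two ends of the new bond, then. How are the charges defined?

A: For what follows, the charges are IAO charges and the bond orders are of Wiberg's kind, in the IAO basis, at B3LYP-D3(BJ)/def2-SVP on the data set's geometries. On the end with the two amino groups the calculation finds that the charge on C7 at the transition state of the methyl member, 0.25 e, and that at the transition state of the amino member, 0.26 e, are about the same. On the end next to the changed group it finds that the charge on C4 at the transition state of the amino member, -0.28 e, is more negative than that at the transition state of the methyl member, -0.23 e.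

B: Does the charge on C4 go along with the barrier in this pair?

A: In this pair the lower barrier in electronic energy at B3LYP-D3/TZVP in the gas phase goes with the more negative charge on C4 at the transition state.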